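A: Take the ring of atoms in which the bonds change, in `c1coc([C@@H:7]([CH:1]=[CH2:3])[O:5][C:6]#[N:4])c1>>c1coc(/[CH:7]=[CH:1]/[CH2:3][N:4]=[C:6]=[O:5])c1`: at the transition state it has six members, C3, C1, C7, O5, C6 and N4.

B: What does the reactant give you to work with?

A: C7 is a stereocentre carrying a hydrogen, the furan ring, O5 and the vinyl group made of C1 and C3. O5 bears C6, the carbon of the cyano group, and N4 is the nitrogen at the end of that triple bond.

B: Which atom does N4 end up on?

A: On C3, the methylene end of the vinyl group. N4-C3 forms and O5-C7 breaks, so the cyanate group leaves C7 through its oxygen and arrives at C3 through its nitrogen.

B: And the four remaining bonds of the ring?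

A: They pair off. C1-C3 drops to a single bond and C7-C1 rises to a double bond, so the alkene moves one carbon along, toward the furan ring. On the other side, N4-C6 drops to a double bond and C6-O5 rises to a double bond, which turns the cyanate into an isocyanate with O5 at its end.

B: What becomes of the stereocentre at C7?

A: It is gone. In the product, `[O:5]=[C:6]=[N:4][CH2:3]/[CH:1]=[CH:7]/c1ccco1`, C7 bears a hydrogen, the furan ring and the double bond to C1, drawn as the trans alkene. The furan ring is drawn the same on both sides.

B: Does anything leave or join?

A: Nothing does: the two structures are isomers, with the same atoms in both.

B: How high is the barrier for this reorganisation?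

A: Energies are electronic, at B3LYP-D3(BJ)/def2-SVP; the barrier is counted from the minimum at the reactant end of the path; each number in a solvent rests on single points at the gas-phase geometries and is set against the gas phase; 0.5 kcal/mol or less counts as about the same.

B: The calculation finds a barrier of 6.5 kcal/mol in the gas phase.

A: Acetonitrile lowers the barrier by 3.8 kcal/mol in the conductor-like model and lowers it by 4.3 kcal/mol in SMD.

B: Toluene lowers the barrier by 1.9 kcal/mol in the conductor-like model and lowers it by 2.3 kcal/mol in SMD.

A: Of the two solvents in the conductor-like model, acetonitrile gives the lower barrier, by 1.9 kcal/mol.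

B: By charge is meant the IAO charge.

A: The labelled atoms are C1 and C3 of the vinyl group, C7 beside the furan ring, and O5, C6 and N4 of the cyanate group; at them N4-C3 forms, O5-C7 breaks, C6-O5 and C7-C1 each rise to a double bond, N4-C6 drops to a double bond and C1-C3 drops to a single bond.

B: At the transition state the labelled atoms bear 0.11 e more charge, signs aside, than at the reactant end of the path. Take 100 steps computed alike whose labelled atoms bear over 0.10 e more charge, signs aside, at the transition state: acetonitrile in the conductor-like model lowers the barrier in 64 of them, leaves it about the same in 20 and raises it in 16; this step is among the 64 with the lower barrier; in SMD acetonitrile lowers this step's barrier.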